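Let us start with what stands on the board. The diene `C/[CH:7]=[CH:6]/[CH:1]=[CH:4]/Cl` carries a chlorine on C4 and a methyl group on C7, with C1 and C6 between them. The aldehyde `C[CH:9]=[O:8]` has a methyl group on C9, and C9 is doubly bonded to O8. A four-atom chain meets a two-atom unit, so a six-membered ring with one oxygen closes in each product.

The fork has two branches, and each branch splits again. In path 4 and path 3 the bonds C4-C9 and C7-O8 form. In path 1 and path 2 the bonds C7-C9 and C4-O8 form, and the ring oxygen ends up on the carbon that bears chlorine. Within each pair we have one endo and one exo arrangement: path 3 and path 1 are endo, path 4 and path 2 are exo. The products are `C[C@@H]1O[C@@H](C)C=C[C@H]1Cl` for path 4, `C[C@@H]1C=C[C@H](Cl)[C@H](C)O1` for path 3, `C[C@@H]1C=C[C@H](Cl)O[C@@H]1C` for path 1 and `C[C@H]1C=C[C@@H](Cl)O[C@@H]1C` for path 2.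

Before we look at any number, we retell what a forecaster said from the structures alone. The forecaster reasoned that the carbonyl carbon would bond more readily to the methyl-bearing end of the diene. It reasoned that chlorine on C4 could support positive character where the oxygen arrives. The forecaster argued that a carbon carrying both chlorine and oxygen should be stabilised in the product. Path 1 and path 2 were therefore expected to have smaller barriers than path 3 and path 4. The forecaster thought that the aldehyde methyl group would bring only unfavourable contact in the endo arrangement, so the exo member of each pair should have the smaller barrier. The gap within a pair was expected to be smaller than the gap between the pairs.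

A word on conventions: energies are given in electronic energy at ωB97M-V/def2-TZVP//B3LYP-D3(BJ)/def2-SVP in the gas phase, unless something else is named, and a barrier is counted from the separated molecules. On the ranking, the blind forecast that the barriers would rise in the order path 2, path 1, path 4 and path 3 does not hold: in rising order of the barrier in electronic energy above the separated molecules at ωB97M-V/def2-TZVP//B3LYP-D3(BJ)/def2-SVP in the gas phase: path 3, 23.3 kcal/mol; path 4, 24.8 kcal/mol; path 1, 26.4 kcal/mol; path 2, 28.5 kcal/mol.

Now we walk each path to its saddle point, where the reacting atoms form a ring of six atoms. For how far the bonds have come, the bond orders are of Wiberg's kind, in the IAO basis, at B3LYP-D3(BJ)/def2-SVP. The optimised structure of path 4 has C4-C9 at 2.09 Å and C7-O8 at 2.00 Å at the transition state of path 4. There C4-C9 has made 45% of its change in bond order, and C7-O8 has made 37% of its change in bond order. For path 3 we find C4-C9 at 2.05 Å and C7-O8 at 2.01 Å at the transition state of path 3. In bond order, C4-C9 has made 47% of its change in bond order, while C7-O8 has made 37% of its change in bond order.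

We turn to the other regiochemistry. Path 1 shows C7-C9 at 2.01 Å and C4-O8 at 2.01 Å at the transition state of path 1. Here C7-C9 has made 50% of its change in bond order, and C4-O8 has made 33% of its change in bond order. On the sequence in this one, at the transition state of path 1, C4-O8 is less advanced than C7-C9. Path 2 has C7-C9 at 2.07 Å and C4-O8 at 1.98 Å at the transition state of path 2. At that point C7-C9 has made 47% of its change in bond order, and C4-O8 has made 34% of its change in bond order. As for where the saddle points lie along the way, the transition state is central in all four paths.

What do the product sides look like in energy? The calculation finds, in rising order of the reaction energy in electronic energy between the separate, relaxed molecules of the two sides at ωB97M-V/def2-TZVP//B3LYP-D3(BJ)/def2-SVP in the gas phase: path 2, -30.4 kcal/mol; path 3, -28.1 kcal/mol, and path 4, -27.9 kcal/mol, and path 1, -27.2 kcal/mol, about the same.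

Back to the barriers and the spread among them. Across the four we have a range of 5.2 kcal/mol between the lowest and the highest value of the barrier in electronic energy above the separated molecules at ωB97M-V/def2-TZVP//B3LYP-D3(BJ)/def2-SVP in the gas phase in the series. Between the two regiochemistries, the barrier in electronic energy above the separated molecules at ωB97M-V/def2-TZVP//B3LYP-D3(BJ)/def2-SVP in the gas phase of path 1 lies 3.1 kcal/mol above that of path 3. For the two paths that form C4-C9 and C7-O8, the barrier in electronic energy above the separated molecules at ωB97M-V/def2-TZVP//B3LYP-D3(BJ)/def2-SVP in the gas phase of path 4 lies 1.5 kcal/mol above that of path 3. The geometry's own level gives path 3 a barrier of 18.0 kcal/mol in electronic energy above the separated molecules at B3LYP-D3(BJ)/def2-SVP in the gas phase on path 3. Path 4 comes to a barrier of 19.4 kcal/mol in electronic energy above the separated molecules at B3LYP-D3(BJ)/def2-SVP in the gas phase on path 4. And the verdict we write at the bottom of the board: path 3 is favoured over path 4, of the paths computed.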